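How high is the barrier for `CC[C@H]1O[C@@H](c2ccc(Cl)c(Cc3cnc(C(N)=O)nc3)c2)[C@H]([OH:2])[C@@H](O)[C@@H]1O.CC(C)[C:1](=O)[n+:8]1ccc(N2CCCC2)cc1.CC(C)C(=O)[O-:9]>>CC[C@H]1O[C@@H](c2ccc(Cl)c(Cc3cnc(C(N)=O)nc3)c2)[C@H]([O:2][C:1](=O)C(C)C)[C@@H](O)[C@@H]1O.CC(C)C(=O)[OH:9].c1c[n:8]ccc1N1CCCC1`, and how long are the changing bonds at its transition state?

The forecaster thought of an activated acyl group on a charged ring, with the isobutyrate as the base for the hydroxyl proton. The forecaster pictured a tight ion pair in the gas phase. It expected the isopropyl group next to C1 to raise the barrier. The flanked position of the secondary hydroxyl should raise it as well. Against this, the forecaster reasoned that a strongly electrophilic acyl carbon and a base strong in the gas phase should keep the barrier down. The forecaster reasoned that H2 should be largely transferred to O9 in the transition state, on the mistaken premise that alkoxide character would have to be relieved as O2 bonded to C1 (what the proton transfer relieves is oxonium character on O2). It reasoned that C1-N8 should be clearly stretched as C1 pyramidalised, and that this bond should stop short of breaking.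

Now let us read the drawn structures for ourselves. In the substrate, H2 is bonded to O2, and O2 stands on the ring carbon next to the aryl-bearing carbon. In the isobutyryl pyrrolidinopyridinium, the carbonyl carbon C1 is bonded to N8, the positively charged ring nitrogen. O9 belongs to the isobutyrate, which bears the negative charge. In the products, O2 is bonded to C1 in the ester, the former H2 is bonded to O9 in the neutral acid, and N8 is the nitrogen of the neutral pyrrolidinopyridine. Thus O2-C1 and H2-O9 form, while C1-N8 and O2-H2 break.

What happens here is an acyl transfer from an acyl pyridinium ion to an alcohol, with a carboxylate taking the proton.

Both energies and geometries are those of OrbMol v2, a neural network potential. The potential stands in for ωB97M-V/def2-TZVPD. A small network taught on like steps at the potential's target DFT level adjusted the electronic energies and left the geometries unchanged.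

Energies are gas-phase electronic energy, counted from the minimum on the reactant side; at the reactant end the molecules lie together as one complex.

The step needs a 13.3 kcal/mol barrier. The blind guess of 11.0 kcal/mol for the barrier lay 2.3 kcal/mol too low. Overall, the step comes with a -5.2 kcal/mol reaction energy between the two end minima, where the products lie together as one complex. One arrangement and conformer of the partners was followed, and a lower one may exist.

Take the proton next. The acid in the product has H2-O9 at 0.98 Å at the end of the path, and the saddle point has H2-O9 of length 1.16 Å at the saddle. The forecast of 1.12 Å for H2-O9 turned out 0.04 Å too short. On the hydroxyl side, the reactant has O2-H2 measuring 1.00 Å in the path's first minimum, and the transition state has O2-H2 measuring 1.24 Å in the transition state.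

Wiberg bond orders stem from GFN2-xTB. For the two bonds to the proton, the calculation assigns a bond order of 0.49 for H2-O9 at the transition state and a bond order of 0.34 for O2-H2.

The forming carbon-oxygen bond shows O2-C1 measuring 1.87 Å at the saddle point and a bond order of 0.38 for O2-C1. The ester in the product has O2-C1 of length 1.36 Å at the path's end.

That leaves the bond to the ring nitrogen. The saddle point carries a bond order of 0.80 for C1-N8. The reactant has C1-N8 at 1.47 Å at the path's reactant end, and the transition state has C1-N8 measuring 1.55 Å at the transition state. The forecast of 1.80 Å for C1-N8 proved 0.25 Å too long. Zero-point energy is not part of the electronic energies, and a hydrogen moves in this step. The drawing leaves out a hydrogen bond from a hydroxyl hydrogen that stays on its atom to an oxygen (two bonds from O9), present at all three points. The path ends with the pyridine off the carbon, and a shallow adduct in between cannot be ruled out at the reference level.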